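I start with the drawing. `C1CC1[C:7]([CH:4]=[CH2:9])=[CH2:5].C[C:3]([N+](=O)[O-])=[CH2:8]>>C[C@@:3]1([N+](=O)[O-])[CH2:5][C:7](C2CC2)=[CH:4][CH2:9][CH2:8]1`

In the left molecule, C7 carries a cyclopropyl ring. C7 is double-bonded to C5, a methylene end, and single-bonded to C4. C4 has one hydrogen and is double-bonded to C9, the other methylene end. So C5 stands right next to the carbon with the cyclopropyl ring, and C9 stands two bonds away from it. In the partner molecule, C3 carries a methyl group and the nitro group. C3 is double-bonded to C8, a methylene end with no substituent.

Now I pair the ends. C5 meets C3, and C9 meets C8. The product has a ring of six carbons, C3 keeps its methyl and nitro groups, and C7 keeps its cyclopropyl ring.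

The step drawn here, read from left to right, is a Diels-Alder reaction.

I write down the changes. Two bonds form, C9-C8 and C5-C3. C9-C4 drops to a single bond. C7-C5 drops to a single bond. C8-C3 drops to a single bond. C4-C7 rises to a double bond. At the saddle point the reacting atoms form a ring of six atoms, and the shape is endo, with the nitro group as reference.

The saddle point and the minima on both sides were optimised at B3LYP-D3(BJ)/def2-SVP, in the gas phase. Every other level I use is a single point on those structures. That leaves me three questions. What does each other level do to the barrier? How high is the barrier at each level? What is the energy between the two sides?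

The setting, unless another is named: electronic energy, B3LYP-D3(BJ)/def2-SVP, the gas phase, with a barrier measured from the separated molecules.

I take the level with the same basis set. Set against B3LYP-D3(BJ)/def2-SVP, B3LYP/def2-SVP//B3LYP-D3(BJ)/def2-SVP raises the barrier, counted from the separated molecules, by 11.1 kcal/mol; both barriers are in electronic energy in the gas phase.

Now the level with the other basis set. Set against B3LYP-D3(BJ)/def2-SVP, B3LYP-D3(BJ)/def2-TZVP//B3LYP-D3(BJ)/def2-SVP raises the barrier, counted from the separated molecules, by 5.2 kcal/mol; both barriers are in electronic energy in the gas phase.

I have the shifts, so I turn to the barriers themselves, in the same order. One set of structures, the saddle point and the minima on both sides as optimised at B3LYP-D3(BJ)/def2-SVP, gives a barrier in electronic energy above the separated molecules in the gas phase of 7.4 kcal/mol at B3LYP-D3(BJ)/def2-SVP, 18.5 kcal/mol at B3LYP/def2-SVP and 12.6 kcal/mol at B3LYP-D3(BJ)/def2-TZVP.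

Now I go to the far end of the path, with the levels in the same order. I begin with a reaction energy that comes to -50.6 kcal/mol in electronic energy between the separate, relaxed molecules of the two sides at B3LYP-D3(BJ)/def2-SVP in the gas phase. Next comes a reaction energy that comes to -41.7 kcal/mol in electronic energy between the separate, relaxed molecules of the two sides at B3LYP/def2-SVP//B3LYP-D3(BJ)/def2-SVP in the gas phase. The third entry is a reaction energy that comes to -42.2 kcal/mol in electronic energy between the separate, relaxed molecules of the two sides at B3LYP-D3(BJ)/def2-TZVP//B3LYP-D3(BJ)/def2-SVP in the gas phase. Outside that comparison, ωB97M-V/def2-TZVP, which benchmarks usually find more accurate, gives this step a barrier of 15.9 kcal/mol and a reaction energy of -51.1 kcal/mol on the same geometries.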